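Two methoxy groups, one tert-butyl group and one carbonyl oxygen stand on the ring carbons in `CO[C:4]1=[C:7](OC)[C@H:8](C(C)(C)C)[C:6]1=O>>CO[C:4](/[C:7](OC)=[CH:8]/C(C)(C)C)=[C:6]=O`. The step drawn here, read from left to right, is an electrocyclic ring opening of a cyclobutenone to a vinylketene.

What does each reacting atom carry? C4 bears a methoxy group, and C7 bears the other one; these two carbons share the double bond of the ring. C8 bears the tert-butyl group and one hydrogen, and it is the stereocentre drawn in the reactant. C6 is the carbonyl carbon, doubly bonded to its oxygen and bearing no further group.

How are these atoms linked? The reactant holds a four-membered ring made of carbon alone. Going round it, C4 is bonded to C7, C7 to C8, C8 to C6, and C6 to C4. The carbon with the tert-butyl group therefore stands directly next to the carbonyl carbon, and the two carbons with methoxy groups stand side by side across the ring from that pair.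

Which bonds change? One bond breaks: C6-C8. No bond forms between atoms that were unbonded in the reactant, so the ring opens and the four carbons remain joined as an open chain running C6, C4, C7, C8. Three bonds of that chain change their order as drawn. C6-C4 rises to a double bond. C7-C8 rises to a double bond. C4-C7 drops to a single bond.

What stands at the other end of the path? C6 is now bonded to its oxygen and to C4 by two double bonds in a row, and this is the ketene part of the product. C4 still bears its methoxy group and is now the inner carbon of that ketene part, joined to C7 by a single bond. C7 still bears the second methoxy group. C8 still bears the tert-butyl group and its hydrogen, and it is now an alkene carbon, so the stereocentre of the reactant is gone. The vinyl part of the product is the pair C7 and C8.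

Energies are electronic, at B3LYP-D3(BJ)/def2-SVP in the gas phase, counted from the minimum at the reactant end of the path; how far a bond has come means the share made of its change in Wiberg bond order between the path's two ends. 28.5 kcal/mol up to the saddle point, +20.8 kcal/mol from end to end of the path. The saddle point in numbers: C6-C8 2.27 Å (bond order 0.33).

The breaking bond has come 68% of its way at the saddle point; the 632 steps of its class computed alike show a median of 59%, eight of ten between 56% and 63%: this step lies over the upper end of that span. These steps split at their median reaction energy, -1.5 kcal/mol: the half with the lower reaction energies has its saddle points at a median of 58%, the other half at 60%: in this class the bonds have come less far at the saddle points of the steps with the lower reaction energies; this step is of the half with the higher reaction energies. Three classes, computed alike and ordered by their median reaction energies, each with that median and, behind it, the median of how far the bonds have come at its saddle points: a 1,3-dipolar cycloaddition of a nitrile sulfide to an alkene, 410 steps: -33.6 kcal/mol, 27%; a transfer of two hydrogens from formic acid to an imine, drawn as one step, 37 steps: -17.3 kcal/mol, 50%; this step's class, 632 steps: -1.5 kcal/mol, 59%. Within 4 points of the median of this step's class: there lie eight of ten or more of its steps, and so much a next step of the class has to allow for; less far the lower that next step's reaction energy. At the more reliable ωB97M-V/def2-TZVP the median reaction energy for the 1,3-dipolar cycloaddition of a nitrile sulfide to an alkene would be about -44 kcal/mol in place of -33.6 kcal/mol.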